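The diene `[CH2:6]=[CH:4][C:7](=[CH2:8])Br` carries a bromine on C7, with the methylene end C8 directly beside it and C4 between C7 and the other methylene end, C6. Its partner in the bromo member, `[CH2:3]=[C:2](Br)C(=O)OC`, carries the ester group and a bromine on C2, while C3 is a plain methylene end. As drawn, the reaction of these two is `Br[C:7]([CH:4]=[CH2:6])=[CH2:8].COC(=O)[C:2](Br)=[CH2:3]>>COC(=O)[C@@:2]1(Br)[CH2:6][CH:4]=[C:7](Br)[CH2:8][CH2:3]1`. Two bonds must form, C6-C2 and C8-C3, and at the transition state the reacting atoms make a ring of six atoms. C4-C7 rises to a double bond. C6-C4 drops to a single bond, as do C7-C8 and C2-C3.

What differs from member to member? Only the group on C2, one of the two reacting carbons of the partner: `[CH2:3]=[C:2](Cl)C(=O)OC` bears a chlorine there, `[CH2:3]=[C:2](F)C(=O)OC` a fluorine and `[CH2:3]=[C:2](CO)C(=O)OC` a hydroxymethyl group. The diene is the same throughout. The bromo, chloro and fluoro members form one group, with a halogen bonded directly to C2. The hydroxymethyl member stands apart, with a carbon bonded to C2 and an oxygen on that carbon.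

What order of barriers would the structures lead one to? The forecaster reasoned that negative charge would build up at C2 and that the barrier would be lowest where the group there absorbed that charge best. The forecaster reasoned that the most polarizable halogen would do this best and that the bromo member would have the lowest barrier. The forecaster expected that the chloro member would stand just above it. The forecaster judged that the fluoro member would come next, because its compact lone pairs would push back against the charge at C2. The forecaster expected that the hydroxymethyl member would have the highest barrier, because the group would do nothing for the charge at C2 and would get in the way of the incoming diene.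

How high are the barriers? Barriers are counted from the separated molecules; unless something else is named they are given in electronic energy, in the gas phase, at ωB97M-V/def2-TZVP//B3LYP-D3(BJ)/def2-SVP. The blind forecast that the barriers would rise in the order the bromo member, the chloro member, the fluoro member and the hydroxymethyl member does not hold: in rising order of the barrier in electronic energy above the separated molecules at ωB97M-V/def2-TZVP//B3LYP-D3(BJ)/def2-SVP in the gas phase: the bromo member, 17.0 kcal/mol, and the hydroxymethyl member, 17.1 kcal/mol, and the chloro member, 17.4 kcal/mol, about the same; the fluoro member, 18.6 kcal/mol. The calculation arrives at a range of 1.6 kcal/mol between the lowest and the highest value of the barrier in electronic energy above the separated molecules at ωB97M-V/def2-TZVP//B3LYP-D3(BJ)/def2-SVP in the gas phase in the series. Next to it stands a range of 2.9 kcal/mol between the lowest and the highest value of the barrier in electronic energy above the separated molecules at B3LYP-D3(BJ)/def2-SVP in the gas phase in the series.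

Does the reaction energy change along with the barrier? In rising order of the reaction energy in electronic energy between the separate, relaxed molecules of the two sides at ωB97M-V/def2-TZVP//B3LYP-D3(BJ)/def2-SVP in the gas phase: the bromo member, -51.1 kcal/mol, and the fluoro member, -50.6 kcal/mol, and the chloro member, -50.2 kcal/mol, about the same; the hydroxymethyl member, -49.0 kcal/mol.

How far have the new bonds come at the saddle point? For this question, by bond order is meant the Wiberg bond order in the IAO basis, at B3LYP-D3(BJ)/def2-SVP. The transition state is early in all four members. On average the two forming bonds stand at 34% of their change in bond order at the transition state of the bromo member; on average the two forming bonds stand at 33% of their change in bond order at the transition state of the hydroxymethyl member.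

What are the two forming bonds like, each taken by itself? In rising order of the length of C6-C2 at the transition state: the fluoro member, 2.48 Å; the hydroxymethyl member, 2.52 Å; the chloro member, 2.59 Å, and the bromo member, 2.61 Å, about the same. In rising order of the length of C8-C3 at the transition state: the bromo member, 2.03 Å, and the chloro member, 2.03 Å, about the same; the fluoro member, 2.09 Å, and the hydroxymethyl member, 2.10 Å, about the same. At the transition state of the bromo member, C8-C3 is further along than C6-C2, and at the transition state of the hydroxymethyl member, C8-C3 is further along than C6-C2.

How evenly do the two bonds change? In rising order of the synchronicity at the transition state: the bromo member, 0.60, and the chloro member, 0.61, about the same; the fluoro member, 0.70, and the hydroxymethyl member, 0.70, about the same.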